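`c1(c(nc2n1cc(C1CC1)cc2C(F)(F)F)C(N1CC[N:2](C(=O)C1)[C@H:3]1[CH2:6][CH2:4][C@@H:5]([CH2:7][CH2:8]1)[O:1]C(=O)CC)=O)Cl`

A propanoate ester, joined through O1, and a piperazinone ring, joined through its lactam nitrogen N2, hang on the moving ring of this molecule: `c1(c(nc2n1cc(C1CC1)cc2C(F)(F)F)C(N1CC[N:2](C(=O)C1)[C@H:3]1[CH2:6][CH2:4][C@@H:5]([CH2:7][CH2:8]1)[O:1]C(=O)CC)=O)Cl`. At its far nitrogen the piperazinone carries an amide carbonyl leading to a chlorinated imidazopyridine with trifluoromethyl and cyclopropyl groups. No bond forms or breaks: this is a cyclohexane ring leaving its chair. The ring atoms C5 and C3 face each other across the ring, C5 holding O1 and C3 holding N2. The methylene carbons C4-C6 link them along a side and C8-C7 along the other, and these carbons bear only hydrogens. Geometries and energies were computed with a neural network potential named OrbMol v2. The drawing fixes the stereocentres at C5 and C3 but leaves the shape of the ring open. Which way do O1 and N2 point at the start? Where does the step end, and how deeply does the ring pucker along the way? What does the motion cost? The chair is the one in which O1 on C5 is equatorial and N2 on C3 is equatorial. From the chair the ring moves to a twist-boat. In the chair the ring's puckering amplitude is 0.58 Å, at the transition state 0.59 Å, in the twist-boat 0.76 Å. The potential stands in for ωB97M-V/def2-TZVPD. The energies belong to these same geometries. Gas-phase electronic energy is meant, counted from the starting minimum. The step demands a climb of 10.6 kcal/mol to the saddle point. The barrier belongs to one initial conformer. The step ends 6.0 kcal/mol above its start. The twist-boat faces 4.6 kcal/mol for the reverse step. The step ends short of the opposite chair, which was not calculated.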